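In `C/[N:6]=[C:1](C)/[CH:9]=[C:2](/c1ccccc1Cl)[CH3:3]>>C[NH:6]/[C:1](C)=[CH:9]\[C:2](c1ccccc1Cl)=[CH2:3]` the bonds to be made and broken are easy to name: H3-N6 forms and H3-C3 breaks. So one hydrogen, H3, leaves the methyl carbon C3 and ends up on the imine nitrogen N6, which already carries a methyl group of its own. The drawing also changes along the chain that runs N6, C1, C9, C2, C3, where C1 carries a second methyl group and C2 carries the chlorophenyl ring. C1-N6 drops to a single bond, and C2-C9 drops to a single bond. C9-C1 rises to a double bond, and C3-C2 rises to a double bond. The methyl group on C2 thus becomes a methylene end.

As drawn, from left to right, this step is a [1,5] sigmatropic shift of hydrogen from a methyl group, cis to the imine carbon and facing the lone pair of nitrogen, to the nitrogen of a 1-azadiene, giving a dienamine.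

Anyone planning to make this dienamine has two plain questions for a calculation. How high is the barrier to getting H3 across from C3 to N6? Does the product lie below the reactant, or does the step cost energy? A third question comes with any computed number: how much do these answers depend on the level chosen?

The saddle point and the minima on both sides were optimised at B3LYP-D3(BJ)/def2-SVP in the gas phase, and every other level named below is a single point on those geometries. What follows is electronic energy at B3LYP-D3(BJ)/def2-SVP in the gas phase, with each barrier counted from the reactant at its lowest located minimum, wherever nothing else is named. For the hydrogen shift, the calculation gives a 22.8 kcal/mol barrier in electronic energy above the reactant at its lowest located minimum at B3LYP-D3(BJ)/def2-SVP in the gas phase. The balance between the two ends of the step is a reaction energy that comes to -1.1 kcal/mol in electronic energy between the reactant and the product, each at its lowest located minimum at B3LYP-D3(BJ)/def2-SVP in the gas phase.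

Now the basis set alone changes, with a single point at B3LYP-D3(BJ)/6-31G(d). This calculation returns a 26.2 kcal/mol barrier in electronic energy above the reactant at its lowest located minimum at B3LYP-D3(BJ)/6-31G(d)//B3LYP-D3(BJ)/def2-SVP in the gas phase. For the two ends of the step, it has a reaction energy that comes to 3.2 kcal/mol in electronic energy between the reactant and the product, each at its lowest located minimum at B3LYP-D3(BJ)/6-31G(d)//B3LYP-D3(BJ)/def2-SVP in the gas phase. In electronic energy in the gas phase, the change from B3LYP-D3(BJ)/def2-SVP to B3LYP-D3(BJ)/6-31G(d)//B3LYP-D3(BJ)/def2-SVP raises the barrier, counted from the reactant at its lowest located minimum, by 3.4 kcal/mol.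

The next single point is at PBE0-D3(BJ)/def2-TZVP. Here the hydrogen shift comes out with a 22.4 kcal/mol barrier in electronic energy above the reactant at its lowest located minimum at PBE0-D3(BJ)/def2-TZVP//B3LYP-D3(BJ)/def2-SVP in the gas phase. The two ends of the step stand at a reaction energy that comes to -0.6 kcal/mol in electronic energy between the reactant and the product, each at its lowest located minimum at PBE0-D3(BJ)/def2-TZVP//B3LYP-D3(BJ)/def2-SVP in the gas phase. In electronic energy in the gas phase, the change from B3LYP-D3(BJ)/def2-SVP to PBE0-D3(BJ)/def2-TZVP//B3LYP-D3(BJ)/def2-SVP moves the barrier, counted from the reactant at its lowest located minimum, by 0.4 kcal/mol: the two values count as about the same.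

The remaining single point is at M06-2X/6-311+G(d,p). On those geometries the computed step has a 26.7 kcal/mol barrier in electronic energy above the reactant at its lowest located minimum at M06-2X/6-311+G(d,p)//B3LYP-D3(BJ)/def2-SVP in the gas phase. Its two ends are separated by a reaction energy that comes to 0.0 kcal/mol in electronic energy between the reactant and the product, each at its lowest located minimum at M06-2X/6-311+G(d,p)//B3LYP-D3(BJ)/def2-SVP in the gas phase. In electronic energy in the gas phase, the change from B3LYP-D3(BJ)/def2-SVP to M06-2X/6-311+G(d,p)//B3LYP-D3(BJ)/def2-SVP raises the barrier, counted from the reactant at its lowest located minimum, by 3.9 kcal/mol.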